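`[H]/[O+:5]=[C-:2]/[CH:3](CN=O)[CH3:4]`

Let us start with the bonds. C4-C2 forms and C4-C3 breaks: the methyl carbon C4 leaves C3 and arrives on its neighbour C2. That is all the drawing asks of the skeleton. We write the reactant as `[H]/[O+:5]=[C-:2]/[CH:3](CN=O)[CH3:4]`. C2 carries the formal negative charge and sits next to the protonated oxygen O5, which carries the formal positive one. C3 holds the methyl group, one hydrogen and the methylene arm that ends in the nitroso group. The product is `O=NC/[CH:3]=[C:2](\[OH:5])[CH3:4]`, and both formal charges are gone.

What else changes in the drawing? C2-O5 drops to a single bond, so O5 ends as a plain hydroxyl oxygen. C2-C3 rises to a double bond, so we finish with an enol whose methyl group now stands on C2. The nitroso arm is drawn the same on both sides of the arrow.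

Now the saddle point. The migrating C4 has to be in touch with both C3 and C2, so these three carbons form a three-membered ring at the transition state, while the bond to O5 lies outside that ring.

The saddle point and the minima on both sides of it were optimised at B3LYP-D3(BJ)/def2-SVP, and every other level we bring in is a single point on those structures. So we have questions for the whiteboard. How high is the climb for this methyl shift? And what happens to that number when we hand the same structures to another level?

Before any energy, the convention: what follows is electronic energy at B3LYP-D3(BJ)/def2-SVP in the gas phase wherever nothing else is named, with each barrier counted from the minimum at the reactant end of the path.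

We take the shifts in turn, beginning with the dispersion term left out: going from B3LYP-D3(BJ)/def2-SVP to B3LYP/def2-SVP//B3LYP-D3(BJ)/def2-SVP, in electronic energy in the gas phase, moves the barrier, counted from the minimum at the reactant end of the path, by 0.0 kcal/mol, which counts as about the same. Next on our list, going from B3LYP-D3(BJ)/def2-SVP to M06-2X/def2-TZVP//B3LYP-D3(BJ)/def2-SVP, in electronic energy in the gas phase, lowers the barrier, counted from the minimum at the reactant end of the path, by 1.2 kcal/mol. For the remaining one, going from B3LYP-D3(BJ)/def2-SVP to ωB97M-V/def2-TZVP//B3LYP-D3(BJ)/def2-SVP, in electronic energy in the gas phase, moves the barrier, counted from the minimum at the reactant end of the path, by 0.4 kcal/mol, which counts as about the same.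

Then the barriers themselves, in that same order of levels: with the saddle point and the minima on both sides kept as optimised at B3LYP-D3(BJ)/def2-SVP, the barrier in electronic energy above the minimum at the reactant end of the path in the gas phase comes to 31.6 kcal/mol at B3LYP-D3(BJ)/def2-SVP, 31.6 kcal/mol at B3LYP/def2-SVP, 30.5 kcal/mol at M06-2X/def2-TZVP and 32.0 kcal/mol at ωB97M-V/def2-TZVP.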